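On this drawing I look first at the substituents: two cyano groups and one difluorophenyl ring, all sitting on carbons that react. The reaction as drawn is `N#C[C:2]1=[C:3](C#N)[C@H:8]2[CH2:10][CH2:5][C@@H:6]1[CH:1]=[C:9]2c1cc(F)cc(F)c1>>N#C[c:2]1[c:3](C#N)[cH:8][c:9](-c2cc(F)cc(F)c2)[cH:1][cH:6]1.[CH2:10]=[CH2:5]`. The step drawn here, read from left to right, is a retro-Diels-Alder loss of an alkene from a bicyclooctadiene to an arene.

The reactant is a bicyclic diene with two bridgehead carbons, C6 and C8, each bearing one hydrogen. Three bridges join them. One bridge is C2 and C3, joined by a double bond, and each of these carbons carries a cyano group. Another is C1 and C9, also joined by a double bond: C1 bears one hydrogen, and C9 bears a phenyl ring with fluorine atoms at both meta positions. The remaining bridge is saturated and consists of two methylene carbons, C5 and C10. C6 is attached to C2, C1 and C5, while C8 is attached to C3, C9 and C10. The aryl-bearing carbon C9 therefore lies next to C8, and each bridgehead has one cyano-bearing neighbour.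

Two bonds break: C8-C10 and C6-C5. Each joins a bridgehead to a methylene carbon of the saturated bridge. Those two methylene carbons leave as ethene, and C5-C10 rises to a double bond. C2, C3, C8, C9, C1 and C6 make up the new benzene ring. C8-C3, C8-C9, C2-C6 and C6-C1 gain double-bond character, while C3-C2 and C1-C9, drawn double on the left, become bonds of that ring. The bonds to the cyano groups and to the aryl ring stay in place, and no hydrogen moves.

Counted from the reactant at its lowest located minimum: electronic energies, gas phase, geometries from B3LYP-D3(BJ)/def2-SVP throughout. Between B3LYP-D3(BJ)/def2-SVP and B3LYP-D3(BJ)/def2-TZVP this step's barrier moves by -2.7 kcal/mol: from 31.0 kcal/mol to 28.3 kcal/mol. Eight of ten of the 112 steps of its class computed alike show a move between -2.8 kcal/mol and -2.1 kcal/mol, with a median of -2.5 kcal/mol: this step lies inside that span. In eight of ten or more of these steps the class's median, added to the barrier at B3LYP-D3(BJ)/def2-SVP, gave the barrier at B3LYP-D3(BJ)/def2-TZVP to within 0.4 kcal/mol: on a next step of the class computed alike allow for that much. On this step itself 31.0 kcal/mol with the median added gives 28.5 kcal/mol, 0.2 kcal/mol from the 28.3 kcal/mol at B3LYP-D3(BJ)/def2-TZVP: within that allowance; without the median added the miss is 2.7 kcal/mol; this step is one of the 112 steps counted. On the same geometries the more reliable ωB97M-V/def2-TZVP gives this step a barrier of 36.7 kcal/mol.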